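A: The bonds to name come from `Cc1ccc([C@@H:4]2[CH2:9][C:1](=O)[CH2:6]2)cc1>>Cc1ccc([CH:4]=[CH2:6])cc1.O=[C:1]=[CH2:9]`: C9-C4 breaks, C6-C1 breaks, and no bond forms between atoms that were apart.

B: Then what becomes of the other two ring bonds?

A: C9-C1 rises to a double bond, and C4-C6 rises to a double bond.

B: Walk me round the ring. Which atom carries what?

A: The reactant `Cc1ccc([CH:4]2[CH2:9][C:1](=O)[CH2:6]2)cc1` is a ketone built on a four-membered ring. C1 is the carbonyl carbon, C9 and C6 are the two methylene carbons bonded to it, and C4, across the ring from C1, bears one hydrogen and the para-tolyl group.

B: And where does each atom end up?

A: C1 and C9 leave as ketene, `[CH2:9]=[C:1]=O`, with the oxygen still on C1. C4 and C6 leave as the aryl alkene `[CH2:6]=[CH:4]c1ccc(C)cc1`, with the aryl ring still on C4 and C6 as the terminal methylene carbon.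

B: The two breaking bonds share no atom, then?

A: Correct: C9-C4 and C6-C1 are opposite sides of the ring, and each fragment keeps two of the ring carbons.

B: Does any hydrogen have to shift?

A: None does. C9 and C6 each keep their two hydrogens, and C4 keeps its one. The methyl group stands para to C4 on the aryl ring, and no bond of that ring is among those that change.

B: Is anything charged as drawn?

A: The reactant and both products are drawn neutral, with one molecule going in and two coming out.

B: How high is the pass for this cleavage?

A: Each number in a solvent rests on single points at the gas-phase geometries, in electronic energy at B3LYP-D3(BJ)/def2-SVP, and is set against the gas phase; the barrier is counted from the minimum at the reactant end of the path; up to 0.5 kcal/mol counts as about the same.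

A: For this cleavage the calculation finds a barrier of 38.8 kcal/mol in the gas phase.

B: In acetonitrile the conductor-like model lowers the barrier by 2.8 kcal/mol and SMD lowers it by 1.5 kcal/mol.

A: In toluene the conductor-like model lowers the barrier by 1.4 kcal/mol and SMD raises it by 0.1 kcal/mol: the second counts as about the same as in the gas phase.

B: Acetonitrile leaves the barrier 1.4 kcal/mol below where toluene leaves it, both in the conductor-like model.

A: By charge is meant the IAO charge.

B: The labelled atoms are the four ring carbons of the reactant as drawn, C1, C4, C6 and C9: C9-C4 and C6-C1 break, and C9-C1 and C4-C6 rise to double bonds.

A: Signs aside, the labelled atoms bear about as much charge at the transition state as at the reactant end of the path.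

A: Take 100 steps computed alike whose labelled atoms bear about as much charge, signs aside, at the transition state: acetonitrile in the conductor-like model lowers the barrier in 47 of them, leaves it about the same in 35 and raises it in 18; this step is among the 47 with the lower barrier; in SMD acetonitrile lowers this step's barrier.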